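`C[C:5]1(C)[C:8](=O)[O:6][C@@H:3]1C=O`

Student: What exactly changes in this step, atom by atom?

Tutor: Start with the groups on the drawing. C5 carries two methyl groups, C3 carries a hydrogen and an aldehyde group, and C8 carries a carbonyl oxygen. The left side is `C[C:5]1(C)[C:8](=O)[O:6][C@@H:3]1C=O`, and the right side holds `C[C:5](C)=[CH:3]C=O` and `O=[C:8]=[O:6]`. As drawn, from left to right, this step is a loss of carbon dioxide from a beta-lactone ([2+2] cycloreversion to an alkene).

The reactant is a four-membered ring of three carbons and one oxygen. Within it, C5 is bonded to C3 and C8, and O6 is bonded to C3 and C8. On the product side stand two molecules: an unsaturated aldehyde, which holds C5 and C3, and carbon dioxide, which holds C8, O6 and the carbonyl oxygen of the ring. Two bonds break: C5-C8 and C3-O6. C5-C3 rises to a double bond in the aldehyde. O6-C8 rises to a double bond in carbon dioxide.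

The energies are electronic, in the gas phase; each reaction energy is taken between the separate, relaxed molecules of the two sides; only the level of the energy changes: the geometries are those of B3LYP-D3(BJ)/def2-SVP. At M06-2X/def2-TZVP this step's reaction energy is -15.2 kcal/mol; at ωB97M-V/def2-TZVP it is -13.7 kcal/mol: a shift of +1.5 kcal/mol. For this class (172 counted steps), the same change of level shifts the reaction energy by +1.9 kcal/mol in the median, by +1.2 kcal/mol to +2.3 kcal/mol in eight of ten; this step is among those counted and lies inside that span. As to a further step of the class, the class's rule gives its reaction energy at ωB97M-V/def2-TZVP as the one at M06-2X/def2-TZVP plus 1.9 kcal/mol, with a margin of 0.7 kcal/mol, as far as that span reaches from the median; the margin tells how well the one level can stand in for the other in this class, not how accurate either is. Worked on this step, -15.2 kcal/mol plus 1.9 kcal/mol makes -13.3 kcal/mol, against -13.7 kcal/mol at ωB97M-V/def2-TZVP, a gap of 0.4 kcal/mol, inside the margin.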